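Bonds to track in `COCC[CH2:1][C:3](=[O:6])[N-:8][N+:9](C)(C)C>>COCC[CH2:1][N:8]=[C:3]=[O:6].C[N:9](C)C`: C1-N8 has to form, while C1-C3 and N8-N9 have to break. The step drawn here, read from left to right, is a Curtius-type rearrangement of an N-acyl aminimide, the carbon group passing from the acyl carbon to nitrogen as the tertiary amine leaves. The reactant `COCC[CH2:1][C:3](=[O:6])[N-:8][N+:9](C)(C)C` is neutral overall but carries two formal charges on neighbouring atoms. N8 is the negative end; it bears no hydrogen and is bonded to the acyl carbon C3 and to N9. N9 is the positive end, a quaternary nitrogen with three methyl groups. C3 carries the carbonyl oxygen O6 and is bonded to C1, the methylene end of a chain of three carbons capped by a methoxy group. In the isocyanate `COCC[CH2:1][N:8]=[C:3]=[O:6]`, the new C1-N8 bond puts that chain on nitrogen and C3-N8 rises to a double bond, while C3 now bears only N8 and O6, with its carbon neighbour gone. N9 leaves with its three methyl groups as neutral trimethylamine, `CN(C)C`, and both formal charges are gone.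

Geometries from B3LYP-D3(BJ)/def2-SVP; on them electronic energies in the gas phase, barriers from the reactant at its lowest located minimum. This step's barrier reads 37.2 kcal/mol at M06-2X/def2-TZVP and 36.6 kcal/mol at ωB97M-V/def2-TZVP, a move by -0.6 kcal/mol. The moves of 33 steps computed alike in its class have the median -0.7 kcal/mol; eight of ten of those steps lie between -0.8 kcal/mol and -0.3 kcal/mol: this step lies inside that span. The ωB97M-V/def2-TZVP barrier of a next step computed alike is estimated from its M06-2X/def2-TZVP barrier by adding the class's median, and 0.4 kcal/mol is the allowance: among the steps counted the allowance covered eight of ten or more. With no median added, this step's two barriers, 37.2 kcal/mol and 36.6 kcal/mol, are 0.6 kcal/mol apart; after the median is added the sum, 36.5 kcal/mol, stands 0.1 kcal/mol away, within the allowance. None of the 33 steps counted is this step.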